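What did the forecaster have? It had the structures, the bonds that change, the level and the medium. It had no number from the calculation. I write the step down as it stood in front of it: `[C@@]([O-:1])(OCC(F)(F)F)([NH2+:8]CCC)[C@H]1N[C@H](C(=O)OC(C)(C)C)C1.c1cc[nH:2][c:9](c1)=[O:10]>>C(C[NH:8][C@@](OCC(F)(F)F)([C@H]1N[C@H](C(OC(C)(C)C)=O)C1)[OH:1])C.[n:2]1[c:9]([OH:10])cccc1`.

The change drawn is a proton relay by way of 2-pyridone which converts a zwitterionic tetrahedral adduct into the neutral form.

I read the drawing. N8 is a positively charged nitrogen that carries H8. O1 is a negatively charged oxygen. Both sit on one carbon, which also bears the trifluoroethoxy group and a four-membered ring with a nitrogen in it. The pyridone carries H2 on N2 and a carbonyl oxygen, O10, on C9. On the product side O1 bears the former H2 and O10 bears the former H8. Two bonds form, O1-H2 and H8-O10. Two break, N8-H8 and N2-H2.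

Now the forecaster's reasoning. The forecaster reasoned that the charged adduct would be poorly stabilised in the gas phase. It reasoned that neutralising both charges would release a great deal of energy. The forecaster inferred a barrier figure from that release, and it thought zero-point loss in the two stretching modes should reduce the figure further.

For H2 it argued from basicity. The forecaster judged O1 to be the strongest base present, and it thought the hydrogen on N2 fairly acidic. It pictured H2 near the midpoint between N2 and O1 at the saddle point. It reasoned that an exergonic step would leave H2 slightly closer to N2, and it thought the strong pull of O1 would keep the two distances similar.

I stop there and turn to the calculation.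

The neural network potential OrbMol v2 gave structures and energies. For everything below, gas-phase free energy (298 K and 1 atm, low modes after Grimme) is meant, measured from the minimum at the start of the path; in that minimum the molecules lie together as one complex.

I take the energies now. On balance this step has a reaction energy of -2.5 kcal/mol, between the two end minima, where the products stay together as one complex. At this level, and between these two complexes, the step releases less energy than the forecaster expected. The climb comes out as a barrier of 1.2 kcal/mol. The blind forecast of 2.5 kcal/mol for the barrier was 1.3 kcal/mol too high. The start is one located arrangement of the partners, in one conformer, which need not be the lowest.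

Now the atoms, and H8 comes up for me here. The reactant side has N8-H8 of length 1.05 Å at the path's start. The saddle point has N8-H8 of length 1.11 Å in the transition structure and an H8-O10 distance of 1.47 Å at the saddle point. The product side has H8-O10 at 1.00 Å in the path's last minimum.

I want bond orders too. Here bond orders are Wiberg values, by GFN2-xTB. Around H8 the saddle point carries an N8-H8 bond order of 0.68 at the saddle point and an H8-O10 bond order of 0.21. In the pyridone ring the same picture has an O10-C9 bond order of 1.38.

That leaves H2. Its saddle point carries an N2-H2 bond order of 0.36 and an O1-H2 bond order of 0.50.

I go to the distances on the nitrogen side. The reactant side shows an N2-H2 distance of 1.06 Å at the reactant end. The saddle point shows N2-H2 at 1.35 Å at the saddle point. The forecast of 1.22 Å for N2-H2 ended up 0.13 Å too short.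

The oxygen side remains. The product side shows O1-H2 measuring 0.99 Å at the path's product end. The saddle point shows O1-H2 measuring 1.15 Å at the transition state. The guess of 1.28 Å for O1-H2 ended up 0.13 Å too long. The potential approximates ωB97M-V in def2-TZVPD. To match DFT on similar steps, the energy of the saddle point was lowered by three tenths of a kcal/mol.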